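Student's question: can you walk me through this step, from the structures onward: `CC(=O)/[CH:7]=[N+:6](/C)[O-:5].C[C:9](C)=[CH:3]OC(F)(F)F>>CC(=O)[C@@H:7]1[N:6](C)[O:5][C@@H:3](OC(F)(F)F)[C:9]1(C)C`?

Gladly, and we begin with the bonds. Two bonds have to be made: C7-C9, which joins the two molecules at carbon, and O5-C3, which joins them through oxygen. No bond is drawn as broken outright. C7-N6 drops to a single bond, and C9-C3 drops to a single bond as well.

Now read the two partners. In the left-hand molecule, C7 carries a hydrogen and an acetyl group and stands double-bonded to N6; N6 bears a methyl group and O5, with a formal plus charge on N6 and a formal minus charge on O5. In the right-hand molecule, C9 carries two methyl groups and stands double-bonded to C3, and C3 carries a hydrogen and the trifluoromethoxy group. In the drawn product, C7, N6, O5, C3 and C9 make up a ring of five atoms, and the formal charges are gone.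

As drawn, from left to right, this step is a 1,3-dipolar cycloaddition of a nitrone to an alkene.

The path in the calculation is the endo one, and the carbonyl group on C7 is s-trans.

For the walk along it we need two conventions. Unless something else is named, an energy here is an electronic energy at B3LYP-D3(BJ)/def2-SVP in the gas phase and a barrier is counted from the complex of the two partners. By bond order is meant the Wiberg bond order in the IAO basis.

Now keep your eye on the two pairs of atoms that the new bonds join, C7 with C9 and O5 with C3: 2% into the stretch of the path in which the bonds change, the electronic energy at B3LYP-D3(BJ)/def2-SVP in the gas phase stands at 11.5 kcal/mol above the complex of the two partners; C7-C9 is 2.76 Å long (bond order 0.05), O5-C3 is 2.47 Å long (0.06).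

Where does the transition state lie? The transition state comes at 47% of the stretch of the path in which the bonds change. The calculation finds a 23.9 kcal/mol barrier above the complex of the two partners, in electronic energy at B3LYP-D3(BJ)/def2-SVP in the gas phase for reaching that saddle point. Beside it the computed figure is a 26.6 kcal/mol barrier above the complex of the two partners, in electronic energy at ωB97M-V/def2-TZVP//B3LYP-D3(BJ)/def2-SVP in the gas phase.

At the transition state, which of the two new bonds has come further? At the transition state, C7-C9 and O5-C3 are about equally far along. And how far have they come on average? At the transition state the two forming bonds stand, on average, at 39% of their change in bond order; under 40% counts as early and over 60% as late, so it is early; the per cent of the stretch measures something else, the place on the way.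

Along the path, do C7-C9 and O5-C3 change one after the other? Along the path C7-C9 and O5-C3 change together. At what place in the stretch has each of them made half of its change? C7-C9 has made half of its change by 55% of the stretch of the path in which the bonds change, and O5-C3 has made half of its change by 56% of that stretch.

Look again at C7-C9 and O5-C3: 51% into the stretch of the path in which the bonds change, the electronic energy at B3LYP-D3(BJ)/def2-SVP in the gas phase stands at 23.7 kcal/mol above the complex of the two partners; C7-C9 is 2.19 Å long (bond order 0.42), O5-C3 is 1.97 Å long (0.44).

The point at 51% of that stretch is not the path's end: its energy stands 43.7 kcal/mol above the minimum at the product end of the path. The calculation gives a reaction energy that comes to -20.0 kcal/mol between the minima at the two ends of the path, in electronic energy at B3LYP-D3(BJ)/def2-SVP in the gas phase. This step's reaction energy is better taken from ωB97M-V/def2-TZVP, which on the same geometries gives -29.4 kcal/mol.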